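The question asks how high the barrier is, how long the two forming bonds are and what the transition state looks like for the step `[CH:8]#[N+:4][NH-:7].CCOC(=O)C[C:2]#[CH:5]>>CCOC(=O)C[c:2]1[cH:8][n:4][nH:7][cH:5]1`. Seeing these structures, the forecaster thought that the saturated methylene group carrying the ester would stay out of conjugation with the triple bond. The forecaster reasoned that this group would act like a small alkyl group with a slight inductive pull. The forecaster concluded that the triple bond would be fairly unactivated and that the barrier would reflect this.

The step drawn here, read from left to right, is a 1,3-dipolar cycloaddition of a nitrile imine to an alkyne. Partner A is `[CH:8]#[N+:4][NH-:7]`, which bears N4, N7 and C8, and partner B is `[CH:5]#[C:2]CC(=O)OCC`, which bears C2 and C5. As drawn, partner A is a chain of three atoms, C8, N4 and N7, with a triple bond from C8 to N4, a formal positive charge on N4 and a formal negative charge on N7. Each end carries one hydrogen. In partner B, C2 and C5 are the two carbons of the triple bond; C2 carries the methylene group with the ethyl ester, and C5 carries a hydrogen. Two bonds form, C8-C2 and N7-C5, and each joins an end of partner A to a carbon of the triple bond. The product holds a five-membered ring with the ester-bearing methylene group on it. The ring atoms in order are C2, C8, N4, N7 and C5.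

The forecaster expected C8-C2 to be the shorter of these two bonds at the transition state. The forecaster reasoned that C8 would be the more nucleophilic end of partner A with the larger orbital coefficient. The forecaster concluded that the transition state would be early because the product should form with a large release of energy.

What follows is electronic energy at ωB97M-V/def2-TZVP on geometries from B3LYP-D3(BJ)/def2-SVP in the gas phase, with each barrier counted from the separated molecules, wherever nothing else is named. Across the whole step, the calculation gives a -112.2 kcal/mol reaction energy at ωB97M-V/def2-TZVP//B3LYP-D3(BJ)/def2-SVP in the gas phase, in electronic energy, between the separate, relaxed molecules of the two sides. For the climb to the saddle point, on the geometries optimised at B3LYP-D3(BJ)/def2-SVP, the saddle point's and those of the minima on both sides, the barrier in electronic energy above the separated molecules in the gas phase comes to 5.2 kcal/mol at B3LYP-D3(BJ)/def2-SVP, 7.5 kcal/mol at B3LYP-D3(BJ)/def2-TZVP, 6.5 kcal/mol at PBE0-D3(BJ)/def2-TZVP, 7.9 kcal/mol at ωB97X-D/def2-SVP and 8.2 kcal/mol at ωB97M-V/def2-TZVP. The blind forecast of 13.0 kcal/mol for the barrier in electronic energy above the separated molecules at ωB97M-V/def2-TZVP//B3LYP-D3(BJ)/def2-SVP in the gas phase proved 4.8 kcal/mol too high.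

What the partners pay to reach this geometry comes next. The electronic distortion energy of partner A at B3LYP-D3(BJ)/def2-SVP in the gas phase, 11.0 kcal/mol, is larger than that of partner B, 7.0 kcal/mol. The contact between them brings an electronic interaction energy of -12.9 kcal/mol between the two distorted partners at the transition state at B3LYP-D3(BJ)/def2-SVP in the gas phase. The frontier orbitals of the separate partners come next. Partner A has the HOMO of partner A at -6.5 eV at B3LYP-D3(BJ)/def2-SVP and the LUMO of partner A at -0.7 eV at B3LYP-D3(BJ)/def2-SVP. Partner B, in turn, has the HOMO of partner B at -7.5 eV at B3LYP-D3(BJ)/def2-SVP and the LUMO of partner B at 0.1 eV at B3LYP-D3(BJ)/def2-SVP. The gap from the HOMO of partner A to the LUMO of partner B at B3LYP-D3(BJ)/def2-SVP, 6.6 eV, and the gap from the HOMO of partner B to the LUMO of partner A at B3LYP-D3(BJ)/def2-SVP, 6.8 eV, are about the same.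

Now to the lengths of the two new bonds. The optimised structure has C8-C2 at 2.33 Å at the transition state. The forecast of 2.22 Å for C8-C2 proved 0.11 Å too short, which counts as a hit. The other new bond stands with N7-C5 at 2.39 Å. The forecast of 2.42 Å for N7-C5 proved 0.03 Å too long, which counts as a hit. The ring closes with C8-C2 at 1.42 Å at the product end of the path and N7-C5 at 1.36 Å.

The charges are IAO charges and the bond orders are of Wiberg's kind, in the IAO basis, at B3LYP-D3(BJ)/def2-SVP. On charge, partner A has given up 0.05 e of charge at the transition state, and partner B has taken up 0.05 e of charge at the transition state. The path opens with a charge of -0.45 e on N7 at the reactant end of the path and reaches a charge of -0.35 e on N7 at the transition state. Likewise the path holds a charge of -0.20 e on C8 at the reactant end of the path and then a charge of -0.15 e on C8 at the transition state. The forming bonds show C8-C2 with a bond order of 0.23 and N7-C5 with a bond order of 0.22. The bonds already present carry C8-N4 with a bond order of 2.14 and C2-C5 with a bond order of 2.63. On the scale of the whole path, C8-C2 has made 18% of its change in bond order, and N7-C5 has made 17% of its change in bond order. Their balance comes out as a synchronicity of 0.97 at the transition state. At the transition state, C8-C2 and N7-C5 are about equally far along. Along the path the bonds change in one stage. As to where the saddle point lies on the path, the blind forecast that the transition state would be early holds: the saddle point is early.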